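To the forecaster the first thing to notice was that the step `[CH3:5][OH:4].C/[N:3]=[CH:1]/c1cccc(OC(F)(F)F)c1>>[CH2:5]=[O:4].C[NH:3][CH2:1]c1cccc(OC(F)(F)F)c1` carried no metal and no catalyst. As drawn, from left to right, this step is an uncatalysed transfer of two hydrogens from an alcohol to an imine. Partner A is `[CH3:5][OH:4]`, which bears H5, O4, C5 and H4, and partner B is `C/[N:3]=[CH:1]/c1cccc(OC(F)(F)F)c1`, which bears C1 and N3. Four bonds are drawn as changing: H5-C1 and H4-N3 form, while H5-C5 and O4-H4 break. Partner B bears an aryl ring with a trifluoromethoxy group on C1 and a methyl group on N3.

From these structures the forecaster reasoned that one neutral cyclic passage would have to carry both hydrogen motions, and that such an arrangement would be a demanding one. H4 should leave O4 for N3, while H5 should travel as a hydride from C5 to C1. The forecaster expected that hydride to cross between two carbon centres set apart from each other. It judged partner A a weak source of hydride, since the carbonyl compound left behind would have no alkyl group to stabilise it. It thought the step should cost energy on balance, and that the saddle point should lie displaced toward the products. At that saddle point H5-C1 should be advanced yet still stretched, and O4-H4 should be lengthened substantially from its equilibrium value. The forecaster concluded that the geometry would sit late along the path.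

Now the optimised structures, bond by bond. For the hydrogen arriving on C1, the calculation has H5-C1 at 1.11 Å at the product end of the path and H5-C1 at 1.52 Å at the transition state. The forecast of 1.38 Å for H5-C1 was 0.14 Å too short. For the hydrogen leaving O4, the computed structures have O4-H4 at 0.98 Å at the reactant end of the path and O4-H4 at 1.46 Å at the transition state. The forecast of 1.18 Å for O4-H4 was 0.28 Å too short. The other two distances of the transfer belong beside these, and the saddle point has H4-N3 at 1.10 Å and H5-C5 at 1.29 Å.

What all this costs is the next matter. Barriers are counted from the separated molecules; unless something else is named they are given in electronic energy, in the gas phase, at M06-2X/def2-TZVP//B3LYP-D3(BJ)/def2-SVP. Bringing each molecule into its saddle-point shape is the first expense: the electronic distortion energy of partner B at B3LYP-D3(BJ)/def2-SVP in the gas phase, 11.1 kcal/mol, is smaller than that of partner A, 76.4 kcal/mol. The two distorted molecules then meet with an electronic interaction energy of -66.1 kcal/mol between the two distorted partners at the transition state at B3LYP-D3(BJ)/def2-SVP in the gas phase. The 76.4 kcal/mol of electronic energy to distort partner A, the 11.1 kcal/mol of electronic energy to distort partner B and the electronic interaction energy of -66.1 kcal/mol between them add up to the barrier of 21.4 kcal/mol in electronic energy above the separated molecules at B3LYP-D3(BJ)/def2-SVP in the gas phase. Between the frontier orbitals, the gap from the HOMO of partner B to the LUMO of partner A at B3LYP-D3(BJ)/def2-SVP, 8.4 eV, is larger than the gap from the HOMO of partner A to the LUMO of partner B at B3LYP-D3(BJ)/def2-SVP, 5.6 eV. Two solvent models were also applied. Going from the gas phase to the SMD (solvation model based on density) continuum model of acetonitrile at B3LYP-D3(BJ)/def2-SVP, in electronic energy, moves the barrier, counted from the separated molecules, by 0.6 kcal/mol, which counts as about the same. Going from the gas phase to the SMD (solvation model based on density) continuum model of toluene at B3LYP-D3(BJ)/def2-SVP, in electronic energy, moves the barrier, counted from the separated molecules, by 0.4 kcal/mol, which counts as about the same. Across the whole step the calculation has a 4.6 kcal/mol reaction energy in electronic energy between the separate, relaxed molecules of the two sides at M06-2X/def2-TZVP//B3LYP-D3(BJ)/def2-SVP in the gas phase. For the height of the saddle point itself, keeping the structures of the saddle point and of the minima on both sides as B3LYP-D3(BJ)/def2-SVP gave them, the barrier in electronic energy above the separated molecules in the gas phase is 21.4 kcal/mol at B3LYP-D3(BJ)/def2-SVP, 30.0 kcal/mol at B3LYP/6-31G(d), 26.7 kcal/mol at B3LYP-D3(BJ)/def2-TZVP, 32.0 kcal/mol at M06-2X/6-311+G(d,p) and 32.2 kcal/mol at M06-2X/def2-TZVP. The blind forecast of 41.0 kcal/mol for the barrier in electronic energy above the separated molecules at M06-2X/def2-TZVP//B3LYP-D3(BJ)/def2-SVP in the gas phase was 8.8 kcal/mol too high.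

There remains the look of the saddle point. Bond orders are Wiberg bond orders in the IAO basis, at B3LYP-D3(BJ)/def2-SVP. Around H4 the calculation shows a bond order of 0.22 for O4-H4 at the transition state and a bond order of 0.67 for H4-N3. Around H5 it shows a bond order of 0.57 for H5-C5 and a bond order of 0.34 for H5-C1. The carbon and nitrogen frame has a bond order of 1.36 for C5-O4 and a bond order of 1.35 for C1-N3. O4-H4 stands at 74% of its change in bond order, and H4-N3 stands at 72% of its change in bond order. H5-C5 stands at 40% of its change in bond order, and H5-C1 stands at 36% of its change in bond order. Along the path O4-H4 changes before H5-C5, and along the path H4-N3 changes before H5-C1. On average the four forming and breaking bonds stand at 56% of their change in bond order at the transition state, with a synchronicity of 0.79 at the transition state. The path runs in one stage. The blind forecast that the transition state would be late does not hold: the transition state is central.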